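How high is the barrier for the step we now write on the board? We write it out in full: `C1C(=C[C@@H](N2CCCC2)[C@@H]([C@H]1N)NC(C)=O)[C@@:1]([NH2+:7]CCC)([O-:4])OCC(F)(F)F.[O:5]=[c:3]1cccc[nH:10]1>>O=C(N[C@H]1[C@@H](C=C(C[C@@H]1N)[C@@:1]([OH:4])(OCC(F)(F)F)[NH:7]CCC)N1CCCC1)C.[c:3]1([OH:5])[n:10]cccc1`.

In kind, the step is a proton relay through 2-pyridone that turns a zwitterionic tetrahedral adduct into the neutral form.

Let us read the left side slowly. In the substrate, C1 carries four groups: O4, N7, a ring carbon and the oxygen of a trifluoroethoxy group. That ring is a cyclohexene, and it bears a pyrrolidine, an acetamide and a primary amine. N7 bears a propyl group and two hydrogens, one of them H7, and it has a formal positive charge. O4 has a formal negative charge. In the pyridone, N10 bears H10, and its neighbour C3 bears O5.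

Now we compare the two sides. O4-H10 and H7-O5 form, while N7-H7 and N10-H10 break. O5-C3 drops to a single bond. In the products, the former H10 sits on O4 and the former H7 sits on O5.

That leaves us with questions about the saddle point. How long are the two bonds that break? Which of the two new bonds is the longer one there?

The reactants have N7-H7 at 1.05 Å in the path's first minimum and N10-H10 measuring 1.05 Å at the start of the path. At the transition state, N10-H10 at the saddle point, 1.30 Å, is longer than N7-H7, 1.19 Å. In that same picture, H7-O5 at the saddle point, 1.32 Å, is longer than O4-H10, 1.18 Å. The products have O4-H10 at 0.99 Å in the path's last minimum and H7-O5 measuring 1.00 Å at the end of the path.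

Lengths are one measure, and bond orders are another. For those, the Wiberg bond orders come from GFN2-xTB. What bond orders do the four bonds to H7 and H10 have at the transition state? The new bonds show a bond order of 0.46 for O4-H10 in the transition state and a bond order of 0.33 for H7-O5. The two bonds that break show a bond order of 0.55 for N7-H7 and a bond order of 0.41 for N10-H10.

And what about the two carbon-oxygen bonds next to these hydrogens? Here the computation yields a bond order of 1.13 for C1-O4 and a bond order of 1.33 for O5-C3.

We return now to the height, and for that we need energies. Gas-phase free energy (1 atm, 298 K, low modes treated after Grimme) is meant, measured from the minimum on the reactant side, unless noted; in that minimum the molecules form one complex. A neural network potential named OrbMol v2 gave both geometries and energies.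

For this pair of molecules, the computation returns a barrier of 1.7 kcal/mol. And where does the step finish? Here we have a reaction energy that comes to -2.8 kcal/mol from start to end of the path, where the products lie together as one complex. The path was traced from a single starting conformer. The potential imitates ωB97M-V/def2-TZVPD. To agree with DFT on like steps, the energy of the saddle point was lowered by three tenths of a kcal/mol.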